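`c1coc([C:4]#[CH:9])c1.C1CO[BH:6]O1`

Study notes, furan alkyne plus boron hydride. On the alkyne side, C4 carries the furan ring, attached at the ring carbon next to the ring oxygen, and C9 is the terminal carbon with one hydrogen of its own. On the boron side, B6 sits in a five-membered ring, bonded to both ring oxygens, with the two remaining ring atoms being carbons, and H6 is the one other atom on boron.

Drawn out: `c1coc([C:4]#[CH:9])c1.C1CO[BH:6]O1>>c1coc([C:4](=[CH2:9])[B:6]2OCCO2)c1`.

The step drawn here, read from left to right, is a hydroboration of an alkyne by a free monomeric borane, boron and hydrogen adding to one side over four centres.

Reading across the arrow, two bonds form, C4-B6 and C9-H6, and one breaks, B6-H6. C4-C9 is drawn triple on the left and double on the right. On the right, C4 holds the furan ring and the boron ring, and C9 is a methylene end with the former H6 as one of its two hydrogens. B6 stays in its five-membered ring, with C4 in the place that H6 held. So the four atoms to keep an eye on are C4, C9, B6 and H6. Three things stay open until the path is walked: the place of the transition state, its height, and the progress of the bonds there.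

Conventions for these notes: energies are given in electronic energy at B3LYP-D3(BJ)/def2-SVP in the gas phase and a barrier is counted from the complex of the two partners, unless something else is named. For the bonds, by bond order is meant the Wiberg bond order in the IAO basis, by charge the IAO charge.

Walking from the reactant end, look at C4-B6, C9-H6 and B6-H6: once 4% of the stretch of the path in which the bonds change lies behind, the electronic energy at B3LYP-D3(BJ)/def2-SVP in the gas phase has come to 21.1 kcal/mol above the complex of the two partners; C4-B6 measures 2.37 Å (bond order 0.13), C9-H6 measures 2.24 Å (0.00), B6-H6 measures 1.20 Å (0.92).

Where does the transition state lie? The transition state comes at 46% of the stretch of the path in which the bonds change. How high does it stand? The calculation has a 36.7 kcal/mol barrier at B3LYP-D3(BJ)/def2-SVP in the gas phase, in electronic energy, above the complex of the two partners, right beside a 38.1 kcal/mol barrier at ωB97M-V/def2-TZVP//B3LYP-D3(BJ)/def2-SVP in the gas phase, in electronic energy, above the complex of the two partners. How far have the bonds come there? Judged by how far the bond changes have come at the transition state, 32% on average (under 40% early, over 60% late), the transition state is early; the per cent of the stretch says where it lies on the way, which is another measure. Which of the two new bonds, C4-B6 or C9-H6, has come further at that point? C4-B6 is further along than C9-H6 at the transition state. Along the path the bonds change in one stage.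

Now the same three bonds, C4-B6, C9-H6 and B6-H6, on the other side of the transition state: once 98% of the stretch of the path in which the bonds change lies behind, the electronic energy at B3LYP-D3(BJ)/def2-SVP in the gas phase has come to 8.3 kcal/mol below the complex of the two partners; C4-B6 measures 1.52 Å (bond order 0.89), C9-H6 measures 1.11 Å (0.91), B6-H6 measures 2.03 Å (0.04). The path goes on beyond the point at 98% of that stretch: the energy there is still 37.8 kcal/mol above the minimum at the product end of the path. The step as a whole comes to a -46.1 kcal/mol reaction energy at B3LYP-D3(BJ)/def2-SVP in the gas phase, in electronic energy, between the minima at the two ends of the path.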